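Look at the reacting atoms in this step and ask what sits on them: `c1ccc(-[c:2]2[n:1][n:4][n:7](-c3ccoc3)[n:5]2)cc1>>c1ccc([C:2]#[N+:5][N-:7]c2ccoc2)cc1.[N:1]#[N:4]`. C2 carries a phenyl group, and N7 carries a furan ring, bonded through a carbon that has no bond to the ring oxygen.

The step drawn here, read from left to right, is a loss of dinitrogen from a 2-substituted tetrazole to a nitrile imine.

What do you have on the left? You have one molecule, `c1ccc(-[c:2]2[n:1][n:4][n:7](-c3ccoc3)[n:5]2)cc1`, with a five-membered ring of one carbon and four nitrogens and no formal charge anywhere. Inside the ring, C2 is bonded to N1, N1 to N4, and N4 to N7.

Which bonds are gone on the right? C2-N1 breaks and N7-N4 breaks, two bonds in all. And which are new? Check each pair of bonded atoms on the right, and you find that none was apart on the left: the step makes no bond between atoms that were unbonded.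

What, then, stands on the right? You now have two molecules. One is dinitrogen, `[N:1]#[N:4]`, made of N1 and N4, with a triple bond drawn between them and no substituent on either atom. The other is the nitrile imine, `c1ccc([C:2]#[N+:5][N-:7]c2ccoc2)cc1`, an open chain of C2, N5 and N7 with a triple bond drawn between C2 and N5. Where do the two groups stand in that chain? The phenyl group is on the carbon end, at C2, and the furan ring is on the nitrogen end, at N7. And the formal charges? N5 bears a positive one and N7 a negative one.

Everything here is at B3LYP-D3(BJ)/def2-SVP in the gas phase, the geometries and harmonic frequencies too; each reaction energy is the difference between the separate, relaxed molecules of the two sides: what the product side has, less what the reactant side has; throughout this class one molecule becomes two; each species counts as an ideal gas at 1 atm, 298.15 K. This step's reaction energy: 22.3 kcal/mol in electronic energy, 5.0 kcal/mol in free energy; the correction is -17.3 kcal/mol. By itself the entropy term is -14.0 kcal/mol: each of the two products has translation and rotation of its own, where the one reactant had a single share; the rest of the correction, -3.3 kcal/mol, is zero-point energy and thermal enthalpy. Whatever the class, over 8,144 computed steps in which one molecule becomes two, the largest with 24 non-hydrogen atoms, the median correction is -15.1 kcal/mol, four in five from -17.1 kcal/mol to -13.3 kcal/mol; so a step of no known class is estimated by its electronic reaction energy less 15.1 kcal/mol, with 2.0 kcal/mol as the margin. That margin comes from the steps counted, most of which lose a small molecule, and does not hold for every class: many steps that split a molecule take off about 18 kcal/mol. Set apart as this class, 274 counted steps show a median correction of -16.5 kcal/mol, with -17.2 kcal/mol to -15.7 kcal/mol for four in five; this step lies under that range. On a further step of the class the estimate of the reaction energy in free energy is its electronic reaction energy less 16.5 kcal/mol, give or take 0.8 kcal/mol, that range's farthest reach from its median; both margins are on the correction between the two kinds of energy, neither on the level's own error. The coarser rule, worked on this step, gives 7.2 kcal/mol where the calculation has 5.0 kcal/mol: 2.2 kcal/mol apart, outside the coarser rule's margin of 2.0 kcal/mol. The class's rule, worked likewise: 22.3 kcal/mol less 16.5 kcal/mol gives 5.8 kcal/mol, 0.8 kcal/mol from the computed 5.0 kcal/mol, inside the class's margin of 0.8 kcal/mol; here the class's rule comes nearer; since the class's margin is the longer side of the class's range, a step beyond the end nearer the median can still lie inside that margin.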